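`C[C:6]1(C)[C:4](=O)[N:3]1[C:7](=O)O`

Two bonds have to break and one has to form in this step: C6-C4 breaks, C7-N3 breaks, and C6-C7 forms. The reactant `C[C:6]1(C)[C:4](=O)[N:3]1[C:7](=O)O` is a three-membered ring made of C6, C4 and N3. C6 carries two methyl groups, C4 is a carbonyl carbon, and N3 bears the carboxylic acid group through its carbon C7. In the product `C[C:6](C)([N:3]=[C:4]=O)[C:7](=O)O` the ring is gone. C6 keeps its two methyl groups and its bond to N3, and it holds the carboxylic acid carbon C7 as a new substituent. N3 is tied to C4 by a double bond, so the N3-C4 bond rises to a double bond and an isocyanate group stands on C6. The acid group thus changes its place from nitrogen to the neighbouring ring carbon, and the ring opens at the bond between the quaternary carbon and the carbonyl carbon. The reacting atoms C6, C4, N3 and C7 form a ring of four atoms at the transition state.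

Three questions arise from these drawings. How long are the three changing bonds at the saddle point? How far has each of them come in bond order? Does the shift of the acid group or the opening of the ring show the greater change there?

For the geometry, the calculation gives lengths of 1.57 Å for C6-C4 and 1.64 Å for C7-N3 and 1.75 Å for C6-C7 at the transition state. Distances alone do not tell what share of its change a bond has made, and bond orders are needed; the bond orders are of Wiberg's kind, in the IAO basis and the charges are IAO charges, at B3LYP-D3(BJ)/def2-SVP on the data set's geometries. For the bond that opens the ring the calculation gives a bond order of 0.71 for C6-C4 at the transition state, and C6-C4 has made 22% of its change in bond order. The bond from nitrogen to the acid carbon shows a bond order of 0.60 for C7-N3, and C7-N3 has made 44% of its change in bond order. Between these two breaking bonds, C7-N3 is further along than C6-C4 at the transition state. The new bond to the acid carbon shows a bond order of 0.53 for C6-C7 at the transition state, and C6-C7 has made 57% of its change in bond order. Set against the ring bond, at the transition state, C6-C4 is less advanced than C6-C7. The bond that becomes part of the isocyanate group shows a bond order of 1.40 for N3-C4 at the transition state.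

What do these shares say about the place of the saddle point between the two sides? By the calculation, the three forming and breaking bonds have made 41% of their change in bond order on average, and the transition state is central.

How is charge spread over the four reacting atoms in this arrangement? The calculation puts a charge of 0.55 e on C7 at the transition state and a charge of -0.24 e on N3. The two remaining atoms carry a charge of 0.09 e on C6 and a charge of 0.44 e on C4.

Only the energies remain, and their convention comes first: barriers are counted from the reactant as the data set optimised it on its own; unless something else is named they are given in electronic energy, in the gas phase, at B3LYP-D3/TZVP. The saddle point and the energies, at B3LYP-D3/TZVP, come from the RGD1 data set, which assigned the saddle point to this reaction with a trained classifier and reports no path followed from it at a DFT level; ours, on the data set's geometries, are the bond orders and charges, at B3LYP-D3(BJ)/def2-SVP. The data set lists this step in the opposite direction: the side told here as the reactant is the one that it lists as the product, and the barrier told here is counted from the data set's own energies of the saddle point and of that side. How high is the climb from the three-membered ring? The calculation gives a barrier in electronic energy at B3LYP-D3/TZVP in the gas phase (above the reactant as the data set optimised it on its own) that comes to 59.2 kcal/mol. How do the two sides compare? The calculation gives a reaction energy in electronic energy at B3LYP-D3/TZVP in the gas phase (between the molecules of the two sides, each as the data set optimised it on its own) that comes to -31.9 kcal/mol. For the way back from the isocyanate the calculation gives a 91.1 kcal/mol reverse barrier in electronic energy at B3LYP-D3/TZVP in the gas phase (above the product as the data set optimised it on its own).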